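How high is the barrier to swinging one aromatic ring past the other in these molecules? Both energies and geometries were produced by the neural network potential OrbMol v2. I worked through the drawings one at a time, reading the groups around each axis first.

Molecule A, `O=C(C[S:6][c:5]1nn[n:3][n:4]1-[c:1]1[c:7](Cl)ccc[c:8]1[Cl:2])Nc1ccccc1[N+](=O)[O-]`, is a tetrazole joined through N4-C1 to a dichlorophenyl ring. From S6 a methylene and a carbonyl lead to an amide, whose nitrogen carries a nitrophenyl ring. Of the four atoms beside the axis of molecule A, C5 bears a sulfur substituent, N3 is bare, C7 bears a chlorine and C8 bears a chlorine.

Molecule B, `CCc1c(C(=O)NN2CCCCC2)[n:15][c:13](-[c:14]2[c:9]([Cl:12])ccc[cH:16]2)[n:10]1-[c:11]1ccc(Cl)cc1`, is an imidazole joined through C14-C13 to a chlorophenyl ring. The imidazole also carries an ethyl group and a carbonyl, and that carbonyl forms an amide whose nitrogen is bonded to the nitrogen of a piperidine ring. C11 belongs to a second chlorophenyl ring, with its chlorine at the far end. Around C14-C13 of molecule B, C9 bears a chlorine, C16 bears a hydrogen, N10 bears an aryl ring and N15 is bare.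

Molecule C, `Cc1c(CNCc2cc(F)cc(F)c2)[c:18]([Cl:20])[n:21](-[c:17]2[cH:23]ccc[c:24]2Cl)[n:22]1`, is a pyrazole joined through N21-C17 to a chlorophenyl ring. The pyrazole also carries a methyl group and a methylene leading to an amine nitrogen, and a further methylene links that nitrogen to a difluorophenyl ring. Next to the axis of molecule C, N22 is bare, C18 bears a chlorine, C23 bears a hydrogen and C24 bears a chlorine.

In each the step is the passage of two joined aromatic rings through one plane. How do the barriers rank across the set?

Now follow each ring edge as it passes its partner, starting with the tetrazole. At the transition state C5 of molecule A faces C8 and N3 faces C7. At the saddle point the angle between the two ring planes of molecule A comes to 5°; it is about 75° before the turn and about 80° after the turn. Where C5 of molecule A passes C8, S6···Cl2 closes to 2.88 Å in the transition state. A turn about S6-C5 of molecule A comes with the motion.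

Next comes the imidazole. At the transition state C9 of molecule B faces N15 and C16 faces N10. At the transition state the twist of one ring against the other of molecule B comes to 0°; it is about 80° before the turn and about 75° after the turn. On the edge where C9 of molecule B faces N15, the closest contact at the saddle point is Cl12···N15 at 2.87 Å. The group joined through N10-C11 of molecule B turns as well.

Last comes the pyrazole. At the saddle point C18 of molecule C faces C23 and N22 faces C24. The twist about N21-C17 of molecule C moves from about 70° through 0° at the saddle to about 70°. Where C18 of molecule C passes C23, Cl20···H23 closes to 2.30 Å in the transition state.

Counting starts at the first minimum, in gas-phase electronic energy. The calculation returns a barrier of 27.8 kcal/mol for molecule A and a 7.2 kcal/mol barrier for molecule B. The remaining turn has a barrier of 12.6 kcal/mol for molecule C. One starting conformer of each molecule was followed. The second minimum of molecule A sits 2.0 kcal/mol above the first. The end of molecule B lies at 0.0 kcal/mol against the start, which counts as level. End minus start of molecule C comes to 0.1 kcal/mol, and the two count as level. From the lowest barrier to the highest the order is molecule B, molecule C, molecule A. Keep the whole drawing in view when reading that order. The molecules differ in more than the groups next to the axis. A word on the numbers themselves. The potential imitates ωB97M-V with def2-TZVPD. A word on the route as well. A single way over the top was located in each molecule, and others may exist.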